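`CC[CH:1]=[N+:5]=[N-:7].C/[CH:3]=[CH:6]\C=O`

Look at what sits on the reacting atoms, as you would on the board. In the nitrogen-bearing molecule, C1 carries an ethyl group and one hydrogen, and it is joined by a double bond to N5, which has a positive formal charge. N5 is joined in turn to N7, which has a negative formal charge. In the other molecule, C3 and C6 share a double bond: C3 carries a methyl group, and C6 carries an aldehyde group. Here is the reaction as drawn: `CC[CH:1]=[N+:5]=[N-:7].C/[CH:3]=[CH:6]\C=O>>CC[C@H:1]1[N:5]=[N:7][C@H:3](C)[C@@H:6]1C=O`. The step drawn here, read from left to right, is a 1,3-dipolar cycloaddition of a diazo compound to an alkene.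

What has to change? Two new bonds appear: C1-C6 forms and N7-C3 forms. C6-C3 drops to a single bond, and so does C1-N5. The product holds a ring of five atoms, C1, N5, N7, C3 and C6.

Where do the structures come from? The saddle point and the minima on both sides were optimised at B3LYP-D3(BJ)/def2-SVP in the gas phase, and every other level is a single-point energy on those same structures. At the saddle point the reacting atoms form a ring of five atoms, and the carbonyl group on C6 is s-trans. Two questions are open now. How high is the barrier, and how far does its number differ from level to level?

One convention covers everything ahead: unless the sentence names something else, read every energy as electronic energy at B3LYP-D3(BJ)/def2-SVP in the gas phase and every barrier as measured from the separated molecules.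

Take the shifts one at a time, and begin with the level whose name stands nearest the reference. With B3LYP-D3(BJ)/def2-SVP as the reference, B3LYP/def2-SVP//B3LYP-D3(BJ)/def2-SVP gives a barrier, counted from the separated molecules, that is 8.0 kcal/mol higher, in electronic energy in the gas phase. Now turn to a level that differs in both parts of its name. With B3LYP-D3(BJ)/def2-SVP as the reference, PBE0-D3(BJ)/def2-TZVP//B3LYP-D3(BJ)/def2-SVP moves the barrier, counted from the separated molecules, by no more than 0.4 kcal/mol, in electronic energy in the gas phase: the two values count as about the same. Three levels remain, and they share one functional across three basis sets. For the one on the reference's basis set, with B3LYP-D3(BJ)/def2-SVP as the reference, ωB97X-D/def2-SVP//B3LYP-D3(BJ)/def2-SVP gives a barrier, counted from the separated molecules, that is 2.9 kcal/mol higher, in electronic energy in the gas phase. For the next one, with B3LYP-D3(BJ)/def2-SVP as the reference, ωB97X-D/def2-TZVP//B3LYP-D3(BJ)/def2-SVP gives a barrier, counted from the separated molecules, that is 4.4 kcal/mol higher, in electronic energy in the gas phase. And for the third, with B3LYP-D3(BJ)/def2-SVP as the reference, ωB97X-D/6-311+G(d,p)//B3LYP-D3(BJ)/def2-SVP gives a barrier, counted from the separated molecules, that is 2.4 kcal/mol higher, in electronic energy in the gas phase.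

So what are the barriers themselves? The geometry's own level comes to a 7.3 kcal/mol barrier at B3LYP-D3(BJ)/def2-SVP in the gas phase, in electronic energy, above the separated molecules. Keep the same order of levels, and the calculation then has a 15.3 kcal/mol barrier at B3LYP/def2-SVP//B3LYP-D3(BJ)/def2-SVP in the gas phase, in electronic energy, above the separated molecules. Next in line stands a 6.9 kcal/mol barrier at PBE0-D3(BJ)/def2-TZVP//B3LYP-D3(BJ)/def2-SVP in the gas phase, in electronic energy, above the separated molecules. The three remaining levels open with a 10.2 kcal/mol barrier at ωB97X-D/def2-SVP//B3LYP-D3(BJ)/def2-SVP in the gas phase, in electronic energy, above the separated molecules. Then you meet an 11.7 kcal/mol barrier at ωB97X-D/def2-TZVP//B3LYP-D3(BJ)/def2-SVP in the gas phase, in electronic energy, above the separated molecules. The series closes with a 9.7 kcal/mol barrier at ωB97X-D/6-311+G(d,p)//B3LYP-D3(BJ)/def2-SVP in the gas phase, in electronic energy, above the separated molecules.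

Now the product side: what is the reaction energy at each level? For the geometry's own level, the computed value is a -32.9 kcal/mol reaction energy at B3LYP-D3(BJ)/def2-SVP in the gas phase, in electronic energy, between the separate, relaxed molecules of the two sides. In the same order, the next two entries are a -25.0 kcal/mol reaction energy at B3LYP/def2-SVP//B3LYP-D3(BJ)/def2-SVP in the gas phase, in electronic energy, between the separate, relaxed molecules of the two sides and a -39.4 kcal/mol reaction energy at PBE0-D3(BJ)/def2-TZVP//B3LYP-D3(BJ)/def2-SVP in the gas phase, in electronic energy, between the separate, relaxed molecules of the two sides. The last three are a -40.7 kcal/mol reaction energy at ωB97X-D/def2-SVP//B3LYP-D3(BJ)/def2-SVP in the gas phase, in electronic energy, between the separate, relaxed molecules of the two sides, a -37.6 kcal/mol reaction energy at ωB97X-D/def2-TZVP//B3LYP-D3(BJ)/def2-SVP in the gas phase, in electronic energy, between the separate, relaxed molecules of the two sides and a -40.0 kcal/mol reaction energy at ωB97X-D/6-311+G(d,p)//B3LYP-D3(BJ)/def2-SVP in the gas phase, in electronic energy, between the separate, relaxed molecules of the two sides.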